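`CC(=O)[CH:4]=[N+:9]=[N-:7].C[C:1]([N+](=O)[O-])=[CH2:8]`

Two bonds have to be made: C4-C8, between the diazo carbon and the methylene end of the alkene, and N7-C1, between the terminal nitrogen and the substituted alkene carbon. In the same step, C4-N9 drops to a single bond and C8-C1 drops to a single bond. N9-N7 is drawn as a double bond on both sides of the reaction. With all labels in place, the reaction is `CC(=O)[CH:4]=[N+:9]=[N-:7].C[C:1]([N+](=O)[O-])=[CH2:8]>>CC(=O)[C@@H:4]1[N:9]=[N:7][C@:1](C)([N+](=O)[O-])[CH2:8]1`.

One reactant is diazoacetone, `CC(=O)[CH:4]=[N+:9]=[N-:7]`. Its diazo unit is a chain of three atoms: C4, then N9, the central nitrogen with a formal positive charge, then N7, the terminal nitrogen with a formal negative charge. C4 carries one hydrogen and an acetyl group, whose carbonyl carbon is bonded directly to C4.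

The other reactant is the nitroalkene `C[C:1]([N+](=O)[O-])=[CH2:8]`. C8 carries two hydrogens and no other group. C1 carries no hydrogen; it bears a methyl group and a nitro group, the latter attached through its nitrogen atom.

The product, `CC(=O)[C@H]1C[C@@](C)([N+](=O)[O-])N=N1`, is a pyrazoline, a five-membered ring of two neighbouring nitrogen atoms and three carbon atoms. It contains every atom of the two reactants. In labelled form it is `CC(=O)[C@@H:4]1[N:9]=[N:7][C@:1](C)([N+](=O)[O-])[CH2:8]1`, and its ring runs C4, N9, N7, C1, C8 and back to C4. The acetyl group and the hydrogen stay on C4, which is now a ring carbon bonded to N9. The methyl and nitro groups both stay on C1, the ring carbon next to N7. C8 is the ring methylene between C4 and C1, with its two hydrogens. N9 and N7 carry no substituent and, as drawn, no formal charge. C4 and C1 each bear four different groups, and both are stereocentres in the product.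

A card of this reaction's class is counted over 55 reactions that we have computed ourselves, each with a path that joins its two ends; each is, as drawn, a 1,3-dipolar cycloaddition of a diazo compound to an alkene; all of them are computed here along the path that bonds the substituted carbon of the alkene to the nitrogen end of the dipole, pair a diazo compound with a 1,1-disubstituted alkene, and vary in the group on the diazo carbon and in the second group on the carbon that bears a methyl group. Energies are electronic energies at ωB97M-V/def2-TZVP//B3LYP-D3(BJ)/def2-SVP in the gas phase; a barrier counts from the separated molecules. From 11.4 kcal/mol to 22.4 kcal/mol run the middle eight tenths of the card's barriers; the median of all is 16.9 kcal/mol. How far such an estimate carries, the members show: left out in turn and given the median of the others, they are missed by 3.8 kcal/mol on the mean; for 31% of them the estimate lies within two kcal/mol. This reaction's own estimate, made without it, is 16.9 kcal/mol. The barrier from the calculation itself is 12.7 kcal/mol. Among the card's barriers this one lies inside the span that holds eight of ten. At 4.2 kcal/mol too high, the estimate's miss is about as large as the card's mean error of 3.8 kcal/mol. At the saddle point, for C4-C8 eight of ten of the card's reactions have 2.11 Å to 2.24 Å, the card estimates 2.20 Å, and the calculation gives 2.11 Å; for N7-C1 eight of ten of the card's reactions have 2.21 Å to 2.47 Å, the card estimates 2.32 Å, and the calculation gives 2.34 Å. As judged by how far its bonds have changed, the saddle point is early.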